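`[cH:2]1cc(c[c:4]([c:7]1-[c:3]1[n:9]c2c(ccc(C(C)=O)c2)[n:6]1C1[CH2:8]CCCC1)[O:5]C)OC`

Every bond stays in place across this step, and the start and the end are drawn alike: the same benzimidazole core, the same cyclohexyl group on N6, the same acetyl group on the fused benzene ring, and the same aryl ring carrying two methoxy groups. Here is the molecule: `[cH:2]1cc(c[c:4]([c:7]1-[c:3]1[n:9]c2c(ccc(C(C)=O)c2)[n:6]1C1[CH2:8]CCCC1)[O:5]C)OC`. The moving part is the single bond C3-C7, which joins C3 of the imidazole ring to C7 of the aryl ring. The motion is a biaryl-type turn through the plane. The rest of the molecule comes along as a passenger in this note. The neural network potential OrbMol v2 yielded energies and structures. Next to the axis, N6 bears a branched alkyl carbon, N9 is bare, C4 bears a methoxy group and C2 bears a hydrogen. Going through the plane brings N6 past C2 and N9 past C4.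

The forecaster looked at the drawing and saw two rings that conjugate only weakly, with crowding left to decide the geometry. With the cyclohexyl group on N6 beside the bond and the methoxy oxygen O5 on one ortho position, the forecaster pictured a strongly twisted start, well beyond what a simple methyl group on N6 would give, with the aryl ring standing clear of the cyclohexyl ring. This path looked like the kinder of the two flat forms, since H2 faced the cyclohexyl side and O5 faced the bare N9. Even so, H2 had to press against the cyclohexyl hydrogens, including H8, forcing that ring to reorient and the angles at C3 and C7 to splay. O5 and N9 also brought their lone pairs together, and C4 pushed on N9 as well, while regained conjugation repaid only a little. The forecaster therefore settled on a moderate barrier with some distortion left at the top.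

Now for the calculation, read in the order a chemist walks the path. The potential was built to copy ωB97M-V/def2-TZVPD. The first thing to read is the shape of the resting forms. The twist of one ring against the other reads 0° at the top of the barrier, against about 85° in the starting form and about 85° in the final form. Set against the forecast, the guess for the twist at the start, 60°, lay about 25° too narrow. Look next at the hinge itself. C3-C7 stays at 1.48 Å throughout. The angle C3-C7-C2 moves from 121° in the starting form to 123° at the top of the barrier and to 121° in the final form. Then come the contacts on the two edges of the molecule as it passes. The torsion angle N6-C3-C7-C4 is 180° at the top of the barrier. At the top of the barrier, where N6 meets C2, H8···H2 is down to 1.85 Å. At the top of the barrier, where N9 meets C4, N9···O5 is down to 2.58 Å. The energies come last. The scale is gas-phase electronic energy, from the first minimum. The end minus the start comes to 0.0 kcal/mol, and the two count as level. On the way across, the path passes through a saddle point 14.2 kcal/mol above the start. The path was traced from one starting conformer. On the energy side, the guess for the barrier, 7.0 kcal/mol, ended up 7.2 kcal/mol too low. A last word on the coverage of this note. A second flat form, N6 beside C4, was left out.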